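`C/[N+:2]([CH2-:9])=[CH:1]\[C:4](C)=O.C[C:6]#[C:8]c1ncco1`

The question is what the one group on C8 of the alkyne does to the barrier and to the transition state of this ring closure.

The single change sits on C8: one member has the oxazol-2-yl group, in `C[C:6]#[C:8]c1ncco1`, and the other has the cyanomethyl group, in `C[C:6]#[C:8]CC#N`. The oxazol-2-yl group binds C8 through the ring carbon that stands between ring oxygen and ring nitrogen. The cyanomethyl group binds it through a methylene carbon that carries the cyano group. C6, the other alkyne carbon, carries a methyl group in both members.

The partner common to both is `[CH2-:9]/[N+:2](C)=[CH:1]/[C:4](C)=O`: N2 carries a methyl group and the methylene end C9, and it is doubly bonded to C1, which carries an acetyl group through C4. The reaction, drawn for the oxazol-2-yl member, is `C/[N+:2]([CH2-:9])=[CH:1]\[C:4](C)=O.C[C:6]#[C:8]c1ncco1>>C[N:2]1[CH2:9][C:6](C)=[C:8](c2ncco2)[C@@H:1]1[C:4](C)=O`. Two bonds form, C1-C8 and C9-C6. The varied group therefore stands directly on an atom that forms a new bond.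

What does this do to the barrier, how do the two new bonds look at each transition state, and where does each step end? The setting, unless another is named: electronic energy, ωB97M-V/def2-TZVP//B3LYP-D3(BJ)/def2-SVP, the gas phase, with a barrier measured from the complex of the two partners. In the calculation, going from the cyanomethyl member to the oxazol-2-yl member lowers the barrier in electronic energy above the complex of the two partners at ωB97M-V/def2-TZVP//B3LYP-D3(BJ)/def2-SVP in the gas phase by 3.2 kcal/mol, from 13.1 kcal/mol to 9.9 kcal/mol.

Now the transition states, beginning at the carbon that bears the varied group. How long is the new bond at C8? At these saddle points, C1-C8 at the transition state of the cyanomethyl member, 2.51 Å, is shorter than that bond at the transition state of the oxazol-2-yl member, 2.67 Å. How far has that bond come? Bond orders are Wiberg bond orders in the IAO basis, at B3LYP-D3(BJ)/def2-SVP. On this measure, the share of its change in bond order that C1-C8 has made at the transition state of the cyanomethyl member, 21%, is larger than that at the transition state of the oxazol-2-yl member, 14%.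

The other new bond joins C9 to C6, the carbon with the methyl group. What is its length? Here C9-C6 at the transition state of the oxazol-2-yl member, 2.23 Å, is shorter than that bond at the transition state of the cyanomethyl member, 2.28 Å. And its progress? For this bond, the share of its change in bond order that C9-C6 has made at the transition state of the cyanomethyl member, 28%, and that at the transition state of the oxazol-2-yl member, 29%, are about the same.

Where do these structures stand on the path? Along the computed path, the transition state is early in both members.

Each step ends at its product, a five-membered ring. For these end points, the reaction energy in electronic energy between the minima at the two ends of the path at ωB97M-V/def2-TZVP//B3LYP-D3(BJ)/def2-SVP in the gas phase for the oxazol-2-yl member, -69.6 kcal/mol, is lower than that for the cyanomethyl member, -64.5 kcal/mol.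

Does the C1-C8 distance at the transition state go along with the barrier in this pair?

In this pair the lower barrier in electronic energy above the complex of the two partners at ωB97M-V/def2-TZVP//B3LYP-D3(BJ)/def2-SVP in the gas phase goes with the longer C1-C8 distance at the transition state.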